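Student: In `CS(=O)(=O)[N:8]=[N+:7]=[N-:3].COC(OC)[C:2]#[CH:9]>>COC(OC)[c:2]1[n:3][n:7][n:8](S(C)(=O)=O)[cH:9]1`, what happens, and which molecule gives electrons to which?

Tutor: Start with the frontier orbitals of the two molecules. Partner A is `CS(=O)(=O)[N:8]=[N+:7]=[N-:3]`, which bears N3, N7 and N8, and partner B is `[CH:9]#[C:2]C(OC)OC`, which bears C2 and C9. Partner A has the HOMO of partner A at -8.2 eV at B3LYP-D3(BJ)/def2-SVP and the LUMO of partner A at -2.1 eV at B3LYP-D3(BJ)/def2-SVP. Partner B has the HOMO of partner B at -7.5 eV at B3LYP-D3(BJ)/def2-SVP and the LUMO of partner B at 0.7 eV at B3LYP-D3(BJ)/def2-SVP. Pairing each filled orbital with the empty orbital of the other molecule, the gap from the HOMO of partner B to the LUMO of partner A at B3LYP-D3(BJ)/def2-SVP, 5.4 eV, is smaller than the gap from the HOMO of partner A to the LUMO of partner B at B3LYP-D3(BJ)/def2-SVP, 8.9 eV.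

The step drawn here, read from left to right, is a 1,3-dipolar cycloaddition of an azide to an alkyne.

Now read the drawing. N8 is the azide nitrogen that carries the methylsulfonyl group, and N3 is the open end of the chain, with N7 between them. On the alkyne, C9 carries hydrogen and C2 carries the dimethoxymethyl group. Two bonds form, N8-C9 and N3-C2. The product, `COC(OC)c1cn(S(C)(=O)=O)nn1`, holds a five-membered ring. Do the two new bonds grow in a single stage, or does one of them come ahead of the other? And how far have they come at the top of the path?

The optimised saddle point has lengths of 2.18 Å for N8-C9 and 2.17 Å for N3-C2 at the transition state. In the finished ring the calculation has an N8-C9 distance of 1.36 Å at the product end of the path and an N3-C2 distance of 1.37 Å. The charges are IAO charges and the bond orders are of Wiberg's kind, in the IAO basis, at B3LYP-D3(BJ)/def2-SVP. N8-C9 stands at 22% of its change in bond order at the transition state, and N3-C2 stands at 23% of its change in bond order. This is an early transition state. Along the path N3-C2 and N8-C9 change together, and the path has a single stage.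

Which way has charge moved by that point? Partner B has given up 0.05 e of charge at the transition state, and partner A has taken up 0.05 e of charge at the transition state.

Now the energies. Unless something else is named, an energy here is an electronic energy at ωB97M-V/def2-TZVP on geometries from B3LYP-D3(BJ)/def2-SVP in the gas phase and a barrier is counted from the complex of the two partners. What does it cost to bend each partner into shape? The electronic distortion energy of partner A at B3LYP-D3(BJ)/def2-SVP in the gas phase, 22.4 kcal/mol, is larger than that of partner B, 6.7 kcal/mol. The bent partners then meet with an electronic interaction energy of -16.3 kcal/mol between the two distorted partners at the transition state at B3LYP-D3(BJ)/def2-SVP in the gas phase.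

How high is the barrier? The calculation gives a 23.9 kcal/mol barrier above the complex of the two partners, in electronic energy at ωB97M-V/def2-TZVP//B3LYP-D3(BJ)/def2-SVP in the gas phase. And where does the step end? It closes with a reaction energy of -61.8 kcal/mol between the minima at the two ends of the path, in electronic energy at ωB97M-V/def2-TZVP//B3LYP-D3(BJ)/def2-SVP in the gas phase.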